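The nitrone `C=CC[N+:6](=[CH2:3])[O-:2]` carries an allyl group on N6, while its carbon end C3 is an unsubstituted methylene and O2 bears the formal negative charge. In the alkyne `C[C:7]#[C:4]OC`, C4 holds the methoxy group and C7 a methyl group. The product `C=CCN1CC(C)=C(OC)O1` contains a ring of five atoms.

Which bonds must change? C3-C7 forms and O2-C4 forms. As drawn, C3-N6 drops to a single bond, and the alkyne bond C7-C4 is left as the double bond of the ring.

How high would the barrier be, judged from the structures alone? The forecaster reasoned that the methoxy oxygen pushes electron density onto the far alkyne carbon. It reasoned that this carbon would then attack the open nitrone carbon, while the nitrone oxygen should add to the methoxy-bearing carbon. Such a pairing was expected to bring the barrier down against that of a plain alkyne. The forecaster thought that the bending of the linear alkyne and the methyl group should push the other way.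

And the energy released? The forecaster argued that trading pi bonds for two sigma bonds should pay well, and that the remaining double bond should be stabilised by its ether oxygen.

An energy needs a convention: the level is ωB97M-V/def2-TZVP//B3LYP-D3(BJ)/def2-SVP in the gas phase and the energies are given in electronic energy, unless something else is named; a barrier is counted from the complex of the two partners. The saddle point stands at a barrier of 19.1 kcal/mol in electronic energy above the complex of the two partners at ωB97M-V/def2-TZVP//B3LYP-D3(BJ)/def2-SVP in the gas phase. On this height, the blind forecast of 15.0 kcal/mol for the barrier in electronic energy above the complex of the two partners at ωB97M-V/def2-TZVP//B3LYP-D3(BJ)/def2-SVP in the gas phase lies 4.1 kcal/mol under the calculated value.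

For the ring closure as a whole the computed value is a reaction energy of -53.0 kcal/mol in electronic energy between the minima at the two ends of the path at ωB97M-V/def2-TZVP//B3LYP-D3(BJ)/def2-SVP in the gas phase. The blind forecast of -40.0 kcal/mol for the reaction energy in electronic energy between the minima at the two ends of the path at ωB97M-V/def2-TZVP//B3LYP-D3(BJ)/def2-SVP in the gas phase lies 13.0 kcal/mol over the calculated value.

What does the kind of energy do to the barrier? Zero-point energy is the vibrational energy that a molecule keeps even in its lowest state. With it included the result is a barrier of 19.3 kcal/mol in electronic energy with zero-point energy above the complex of the two partners at ωB97M-V/def2-TZVP//B3LYP-D3(BJ)/def2-SVP in the gas phase. The thermal terms lead to a barrier of 18.3 kcal/mol in enthalpy above the complex of the two partners at ωB97M-V/def2-TZVP//B3LYP-D3(BJ)/def2-SVP in the gas phase. Next comes a barrier of 21.3 kcal/mol in free energy (harmonic, 1 atm) above the complex of the two partners at ωB97M-V/def2-TZVP//B3LYP-D3(BJ)/def2-SVP in the gas phase. Treating the low modes differently yields a barrier of 20.4 kcal/mol in free energy (low modes after Grimme, 1 atm) above the complex of the two partners at ωB97M-V/def2-TZVP//B3LYP-D3(BJ)/def2-SVP in the gas phase. With the other standard state the calculation has a barrier of 20.4 kcal/mol in free energy (low modes after Grimme, 1 M) above the complex of the two partners at ωB97M-V/def2-TZVP//B3LYP-D3(BJ)/def2-SVP in the gas phase.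

What do other levels make of the same geometries? Side by side, keeping the structures of the saddle point and of the minima on both sides as B3LYP-D3(BJ)/def2-SVP gave them, the barrier in electronic energy above the complex of the two partners in the gas phase is 16.7 kcal/mol at B3LYP-D3(BJ)/def2-SVP, 16.6 kcal/mol at B3LYP-D3(BJ)/6-31G(d), 15.4 kcal/mol at PBE0-D3(BJ)/def2-SVP, 20.7 kcal/mol at ωB97X-D/6-311+G(d,p) and 19.1 kcal/mol at ωB97M-V/def2-TZVP. With another basis set, set against B3LYP-D3(BJ)/def2-SVP, B3LYP-D3(BJ)/6-31G(d)//B3LYP-D3(BJ)/def2-SVP moves the barrier, counted from the complex of the two partners, by 0.1 kcal/mol, which counts as about the same, both in electronic energy in the gas phase. With another functional, set against B3LYP-D3(BJ)/def2-SVP, PBE0-D3(BJ)/def2-SVP//B3LYP-D3(BJ)/def2-SVP lowers the barrier, counted from the complex of the two partners, by 1.4 kcal/mol, both in electronic energy in the gas phase. Finally, set against B3LYP-D3(BJ)/def2-SVP, ωB97X-D/6-311+G(d,p)//B3LYP-D3(BJ)/def2-SVP raises the barrier, counted from the complex of the two partners, by 4.0 kcal/mol, both in electronic energy in the gas phase.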